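The bonds at stake in `C[C:9](=O)[N:4](C)/[CH:6]=[N:2]/c1ccccc1F>>C[C:9](=O)[N:2](c1ccccc1F)/[CH:6]=[N:4]/C` are C9-N2, which has to be made, and C9-N4, which has to be broken. The step drawn here, read from left to right, is a 1,3-shift of an acyl group between the two nitrogens of an amidine. The reactant is one open-chain molecule built around the atoms N4, C6 and N2. N4 carries three groups: a methyl group, the acetyl group through its carbonyl carbon C9, and C6. C6 bears one hydrogen and is double-bonded to N2. The other neighbour of N2 is a benzene ring with a fluorine on the ring carbon next to the point of attachment. C9 bears a methyl group and the carbonyl oxygen. The one carbon C6 separates the two nitrogens. In the product, the new C9-N2 bond gives N2 the acetyl group beside its fluorinated ring. C6-N2 drops to a single bond. N4-C6 rises to a double bond, and N4 now bears its methyl group and no acyl group. B3LYP-D3(BJ)/def2-SVP, gas phase, for energies, geometries and harmonic frequencies alike; in this class one molecule passes through the saddle point, and both barriers count from the reactant at its lowest located minimum. Zero-point energy is what a molecule's vibrations keep at absolute zero; a barrier takes in its change from starting point to saddle point. With zero-point energy the barrier of this step reads 36.3 kcal/mol, in electronic energy 38.3 kcal/mol: they differ by the correction, -2.0 kcal/mol. Four in five of 78 counted steps of the class show a correction from -2.1 kcal/mol to -1.4 kcal/mol, median -1.8 kcal/mol; this step's correction lies inside that range. For a further step of the class: its electronic barrier less 1.8 kcal/mol, margin 0.4 kcal/mol: enough in at least four of five counted steps. Checked on this step itself: 36.5 kcal/mol from the rule, 36.3 kcal/mol from the calculation, a distance of 0.2 kcal/mol, inside the margin.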